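The first look at `[cH:5]1[cH:1][cH:6][n:2][n:11][cH:8]1.COC(=O)[C:7](NC(C)=O)=[CH2:3]>>COC(=O)[C@:7]1(NC(C)=O)[C@@H:8]2[CH:5]=[CH:1][C@@H:6]([N:2]=[N:11]2)[CH2:3]1` goes to the six-membered ring with its two adjacent nitrogens. As drawn, from left to right, this step is a Diels-Alder reaction of an azine with an alkene or allene. Partner A is `[cH:5]1[cH:1][cH:6][n:2][n:11][cH:8]1`, which bears C1, N2, C5, C6, C8 and N11, and partner B is `[CH2:3]=[C:7](NC(C)=O)C(=O)OC`, which bears C3 and C7. Two bonds form as drawn, C6-C3 and C8-C7. C6 and C8 each carry a ring nitrogen, and C3 is the methylene end of partner B. C7 bears the ester group and the acetamido group. The drawn product is a bridged bicycle in which N2 and N11 are joined by a double bond and C5 and C1 by another. C3-C7 drops to a single bond, as do C1-C6 and C5-C8. C6-N2 and N11-C8 likewise drop to single bonds.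

The forecaster reasoned that the ring would act as a diene through C8, C5, C1 and C6. It reasoned that the two ring nitrogens would leave this diene short of electrons, so that it would accept them and the alkene would donate. The forecaster expected the acetamido group on C7 to push electron density toward C3, and C3 would then reach the diene first. The ester group on C7 would pull the other way, and the forecaster judged C7 slow to bond. A single concerted passage should result, with C6-C3 short and well advanced while C8-C7 would stay long and lag. The forecaster reasoned that the ring would have to give up its delocalization, and it thought that this cost would weigh on the barrier. A bridged product, a reluctant diene and a moderate alkene partner should add to that cost. One bond would be advanced and the other distant, and the forecaster judged the transition state central overall.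

Energies are given in enthalpy at ωB97M-V/def2-TZVP//B3LYP-D3(BJ)/def2-SVP in the gas phase and a barrier is counted from the complex of the two partners, unless something else is named. The overall change comes to a 6.8 kcal/mol reaction energy at ωB97M-V/def2-TZVP//B3LYP-D3(BJ)/def2-SVP in the gas phase, in enthalpy, between the minima at the two ends of the path. The climb to the saddle point comes out as a barrier of 35.4 kcal/mol at ωB97M-V/def2-TZVP//B3LYP-D3(BJ)/def2-SVP in the gas phase, in enthalpy, above the complex of the two partners. The blind forecast of 28.0 kcal/mol for the barrier in enthalpy above the complex of the two partners at ωB97M-V/def2-TZVP//B3LYP-D3(BJ)/def2-SVP in the gas phase turned out 7.4 kcal/mol too low.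

The path runs in one stage, through a saddle point with a single imaginary frequency of 390i cm-1. The optimised structure there has C6-C3 measuring 1.82 Å at the transition state. The forecast of 2.18 Å for C6-C3 turned out 0.36 Å too long. At the other new bond stands C8-C7 measuring 2.45 Å. The forecast of 2.52 Å for C8-C7 turned out 0.07 Å too long, which counts as a hit. The path ends with C6-C3 measuring 1.56 Å at the product end of the path and C8-C7 measuring 1.59 Å.

The charges are IAO charges and the bond orders are of Wiberg's kind, in the IAO basis, at B3LYP-D3(BJ)/def2-SVP. How far have the bonds come at the saddle point? The two new bonds show C6-C3 with a bond order of 0.63 at the transition state and C8-C7 with a bond order of 0.25. Among the ring carbons the calculation has C5-C1 with a bond order of 1.61, C1-C6 with a bond order of 1.14 and C5-C8 with a bond order of 1.27. Around the nitrogens stand N2-N11 with a bond order of 1.68, C6-N2 with a bond order of 1.12 and N11-C8 with a bond order of 1.24. The alkene of partner B shows C3-C7 with a bond order of 1.27. C6-C3 makes up 64% of the stretching of the two forming bonds in the imaginary mode, and C8-C7 makes up 36% of the stretching of the two forming bonds in the imaginary mode. C6-C3 has made 66% of its change in bond order at the transition state, and C8-C7 has made 28% of its change in bond order. On average the two forming bonds stand at 47% of their change in bond order. The blind forecast that the transition state would be central holds: this is a central transition state.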